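Two bonds to make and one to break in `CS[C:9]#[CH:6].C[BH:7]C>>CS/[CH:9]=[CH:6]/[B:7](C)C`: C6-B7 forms, C9-H7 forms, and B7-H7 breaks, which hands the hydrogen H7 from boron over to carbon. The substrate is a terminal alkyne, two carbons joined by a triple bond. C6 is the open end of that alkyne and carries a plain hydrogen. C9 is the inner carbon and carries a sulfur, and that sulfur carries a methyl group, making a methylthio group the one substituent on the triple bond. The reagent is dimethylborane: boron B7 holds two methyl groups and the hydrogen H7. The product is an alkenylborane: C6-C9 is now a double bond, C6 bears the dimethylboryl group and its own hydrogen, C9 bears the former H7 and the methylthio group, and sulfur and boron stand on opposite sides of that double bond as drawn.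

The numbers of 32 reactions of our own computing, each, as drawn, a hydroboration of an alkyne by a free monomeric borane, boron and hydrogen adding to one side over four centres, stand together on a card (a summary in numbers, counted over reactions of one class) of this reaction's class; these reactions all pair a terminal alkyne with dimethylborane, or methoxyethyne with catecholborane; the card takes, of each reaction, the path that forms the new stereogenic double bond in the (E) form. Measured from the separated molecules, every barrier here is an electronic energy at ωB97M-V/def2-TZVP//B3LYP-D3(BJ)/def2-SVP in the gas phase. From 0.0 kcal/mol to 3.4 kcal/mol run the middle eight tenths of the card's barriers; the median of all is 1.6 kcal/mol. On its own members, one left out at a time, the card's estimate errs by 1.6 kcal/mol on the mean and stays within two kcal/mol for 84% of them. For this reaction the estimate, the median of the other members, is 1.6 kcal/mol. 1.9 kcal/mol is the barrier from this reaction's own calculation. Against the card's middle eight tenths this barrier lies inside the span. Estimate and calculation lie 0.3 kcal/mol apart, the estimate too low; on the mean the card errs by 1.6 kcal/mol, so this miss is the smaller. At the saddle point, for C6-B7 the card's middle eight tenths run from 1.74 Å to 1.82 Å, the card's estimate is 1.77 Å, the calculated length 1.71 Å; for C9-H7 the card's middle eight tenths run from 1.85 Å to 1.97 Å, the card's estimate is 1.87 Å, the calculated length 1.89 Å; for B7-H7 the card's middle eight tenths run from 1.23 Å to 1.25 Å, the card's estimate is 1.25 Å, the calculated length 1.26 Å.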